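`c1cc([N+:5]([BH3-:6])=[CH2:9])co1>>c1cc([N:5]([BH2:6])[CH3:9])co1`

`COc1ccc([N+:5]([BH3-:6])=[CH2:9])cc1>>COc1ccc([N:5]([BH2:6])[CH3:9])cc1`

Read from left to right, both reactions drawn here are of one class: each is a hydride shift from boron to carbon in the Lewis adduct of a borane and an imine.

Both reactions share one reacting core. In the 3-furyl member and in the 4-methoxyphenyl member, B6 carries three hydrogens, H6 among them, and is bonded to N5, and N5 is joined by a double bond to the methylene carbon C9. As drawn, N5 bears a formal positive charge and B6 a formal negative charge. In each reaction the C9-H6 bond forms, the B6-H6 bond breaks, and C9-N5 drops to a single bond. The one group that is changed is the third substituent on N5, an atom bonded to both B6 and C9 and itself part of a bond that changes. In the 3-furyl member this group is a five-membered ring of four carbons and one oxygen, and the ring carbon bonded to N5 is separated from the oxygen by a single carbon. In the 4-methoxyphenyl member it is a six-membered benzene ring with a methoxy group on the ring carbon opposite the one bonded to N5. Each product is a neutral molecule with no formal charges, in which N5 carries B6 with its two remaining hydrogens, the methyl group built on C9, and the ring group.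

One set of geometries, from B3LYP-D3(BJ)/def2-SVP, serves both levels; both members' barriers are counted from the reactant at its lowest located minimum; all barriers here are electronic energies in the gas phase; at 1.0 kcal/mol or less a gap counts as too close to call.

The 3-furyl member's barrier stands at 28.7 kcal/mol and the 4-methoxyphenyl member's at 27.5 kcal/mol at M06-2X/def2-TZVP, a gap of 1.2 kcal/mol with the 4-methoxyphenyl member as the lower.

At ωB97M-V/def2-TZVP, the 3-furyl member has a barrier of 27.9 kcal/mol and the 4-methoxyphenyl member one of 27.5 kcal/mol: the two lie 0.4 kcal/mol apart, too close to call.

With the change of level the 3-furyl member's barrier moves by -0.8 kcal/mol and the 4-methoxyphenyl member's by 0.0 kcal/mol; taken as the 4-methoxyphenyl member's barrier less the 3-furyl member's, the gap is -1.2 kcal/mol at M06-2X/def2-TZVP and -0.4 kcal/mol at ωB97M-V/def2-TZVP, a move of 0.8 kcal/mol.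

For the 115 pairs counted in this class, which 80 reactions make up, the median size of a barrier's move is 0.5 kcal/mol, that of a gap's move 0.4 kcal/mol; 0.8 kcal/mol or less holds for eight of ten gaps; where the gap is called at M06-2X/def2-TZVP, in 73 pairs, the order holds at ωB97M-V/def2-TZVP in 70, turns in none and is too close to call in 3; the count holds this pair too.

When a further pair of the class is taken up, what the gap is at M06-2X/def2-TZVP serves as the estimate at ωB97M-V/def2-TZVP, and 0.8 kcal/mol is what eight of ten keep within; the barriers themselves move somewhat further: 0.5 kcal/mol in the median against 0.4 kcal/mol, less than twice as far; what is counted is how the change of level carries through a pair, not the error of either level.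

With 0.8 kcal/mol, the move of this pair's gap lies within the 0.8 kcal/mol that eight of ten keep; and the order that is called at M06-2X/def2-TZVP cannot be called at ωB97M-V/def2-TZVP.

How often such an estimate holds was counted on some computed cases of the class; for further cases it may hold less often.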